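Start with what sits on the reacting atoms in `CCC/[C:2](C)=[S+:6]/[O-:1].CO[C:7]#[CH:4]>>CCC[C@@:2]1(C)[S:6][O:1][CH:4]=[C:7]1OC`. C2 carries a propyl group and a methyl group and is double-bonded to S6. S6 holds O1, and the drawing puts the plus charge on S6 and the minus charge on O1. On the other partner, C7 carries the methoxy group, C4 carries a hydrogen, and these two carbons share a triple bond. In the product C2-C7 and O1-C4 are new bonds, so a five-membered ring closes through C2, S6, O1, C4 and C7. C2-S6 drops to a single bond, and C7-C4 is drawn as a double bond in the ring.

The step drawn here, read from left to right, is a 1,3-dipolar cycloaddition of a sulfine (a thiocarbonyl oxide) to an alkyne. This sulfine has two forms, and this step starts from the one with the larger group on carbon across from the oxygen; its barrier and reaction energy count from that form alone.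

How high is the climb to the saddle point of this step? From which starting point is it counted, and how far does the answer move with the method? Where does the step end?

For the numbers, here the level is ωB97M-V/def2-TZVP//B3LYP-D3(BJ)/def2-SVP in the gas phase, energies are told in electronic energy and a barrier is measured from the separated molecules, save where something else is named. This saddle point has a barrier that comes to 24.1 kcal/mol above the separated molecules, in electronic energy at ωB97M-V/def2-TZVP//B3LYP-D3(BJ)/def2-SVP in the gas phase.

Two partners can form a complex, a minimum at the reactant end of the path, and that minimum is a starting point of its own. The same saddle point then has a barrier that comes to 28.3 kcal/mol above the complex of the two partners, in electronic energy at ωB97M-V/def2-TZVP//B3LYP-D3(BJ)/def2-SVP in the gas phase.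

Both zeros can be compared on the level of the geometries too. Counted from the complex of the two partners the barrier in electronic energy at B3LYP-D3(BJ)/def2-SVP in the gas phase is 6.2 kcal/mol higher than counted from the separated molecules. Keep basis-set superposition in mind: with a double-zeta basis, partners that sit close use each other's basis functions, so the complex and the saddle point both come out a few kcal/mol too low relative to the separated molecules.

Now hold the geometries fixed and change the method for the energy alone. On the geometries optimised at B3LYP-D3(BJ)/def2-SVP, the saddle point's and those of the minima on both sides, the barrier in electronic energy above the separated molecules in the gas phase comes to 14.0 kcal/mol at B3LYP-D3(BJ)/def2-SVP, 16.8 kcal/mol at M06-2X/6-31G(d), 25.2 kcal/mol at M06-2X/def2-TZVP and 24.1 kcal/mol at ωB97M-V/def2-TZVP.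

Each figure can be set against the level of the geometries. Going from B3LYP-D3(BJ)/def2-SVP to M06-2X/6-31G(d)//B3LYP-D3(BJ)/def2-SVP, in electronic energy in the gas phase, raises the barrier, counted from the separated molecules, by 2.8 kcal/mol. Going from B3LYP-D3(BJ)/def2-SVP to M06-2X/def2-TZVP//B3LYP-D3(BJ)/def2-SVP, in electronic energy in the gas phase, raises the barrier, counted from the separated molecules, by 11.2 kcal/mol.

That leaves the other end of the path, the ring `CCC[C@@]1(C)SOC=C1OC`. The step has a reaction energy of -47.7 kcal/mol between the minima at the two ends of the path, in electronic energy at ωB97M-V/def2-TZVP//B3LYP-D3(BJ)/def2-SVP in the gas phase. The calculation shows a reaction energy of -56.6 kcal/mol between the minima at the two ends of the path, in electronic energy at B3LYP-D3(BJ)/def2-SVP in the gas phase.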